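Let us put one molecule on the board, `O=[C:6]1[CH2:3][C:9](Cl)=[CH:8][C@H:1](c2ccccc2)[O:2]1`, and follow it along two paths. The drawn ring has six members. Reading around from C6: C6 carries the carbonyl oxygen and joins C3, a methylene carbon. C3 joins C9, which carries the chlorine. C9 is double-bonded to C8, C8 joins C1, which carries the phenyl group, C1 joins O2, and O2 closes back to C6.

Both paths begin from this structure, and both break the same two bonds, C3-C6 and C1-O2. In the same step, C3-C9 rises to a double bond, C8-C1 rises to a double bond, O2-C6 rises to a double bond, and C9-C8 drops to a single bond. O2 and C6 leave with the carbonyl oxygen as `O=C=O`, and C3, C9, C8 and C1 stay in one chain with the chlorine and the phenyl group.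

So the bond list gives us no fork at all. The fork lies in the geometry of the new double bond. The E-alkene path leads to `[CH2:3]=[C:9](Cl)/[CH:8]=[CH:1]/c1ccccc1`, with the phenyl group and C9 on opposite sides of C8-C1. The Z-alkene path leads to `C=C(Cl)/C=C\c1ccccc1`, with the two on the same side.

That leaves us several open questions. How high does each saddle point stand? What energy separates each product side from the reactant? At each saddle point, which of the two breaking bonds has come further?

For our talk of bonds, the bond orders are of Wiberg's kind, in the IAO basis and the charges are IAO charges, at B3LYP-D3(BJ)/def2-SVP. Each path has one saddle point in the calculation, and the transition state is central in both paths.

Before any height goes on the board, we fix the ground rule: unless something else is named, an energy here is an electronic energy at ωB97M-V/def2-TZVP on geometries from B3LYP-D3(BJ)/def2-SVP in the gas phase, and a barrier is counted from the reactant at its lowest located minimum. Both paths share their reactant, one line on the board serving for both. How high do the two saddle points stand over that line? The calculation answers with a single comparison: going from the E-alkene path to the Z-alkene path raises the barrier in electronic energy above the reactant at its lowest located minimum at ωB97M-V/def2-TZVP//B3LYP-D3(BJ)/def2-SVP in the gas phase by 7.0 kcal/mol, from 37.0 kcal/mol to 44.0 kcal/mol. With those two heights in place, the E-alkene path is favoured over the Z-alkene path, of the paths computed.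

Now the product sides, with carbon dioxide standing beside each alkene. For these two, the reaction energy in electronic energy between the separate, relaxed molecules of the two sides at ωB97M-V/def2-TZVP//B3LYP-D3(BJ)/def2-SVP in the gas phase on the E-alkene path, -1.4 kcal/mol, is lower than that on the Z-alkene path, 3.2 kcal/mol.

What sets the two saddle points apart? We take the pair of breaking bonds on one path at a time. Looking at the E-alkene structure, C1-O2 is further along than C3-C6 at the E-alkene transition state. Turning to the Z-alkene structure, at the Z-alkene transition state, C3-C6 is less advanced than C1-O2.

How evenly do the two breaks run on each path? Here the calculation sets one number against the other: the synchronicity at the Z-alkene transition state, 0.62, is larger than that at the E-alkene transition state, 0.55.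

We can also ask about the overall progress of the breaks and the charges on the four ring atoms involved. On these, the two paths are about the same in the mean share of their change in bond order that the two breaking bonds have made, the charge on C3, the charge on C1, the charge on O2 and the charge on C6, all at the transition state.

A second pair of heights belongs on the board beside the first, for us to read against the gap: the barrier in electronic energy above the reactant at its lowest located minimum at B3LYP-D3(BJ)/def2-SVP in the gas phase on the Z-alkene path, 36.1 kcal/mol, is higher than that on the E-alkene path, 29.7 kcal/mol.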